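Question: what happens to the bonds in `C[C:8](C)=[CH2:1].C=C(O)[C:3](=[CH2:5])[CH3:2]>>C=C(O)[C:3]([CH2:5][C:8](C)(C)[CH3:1])=[CH2:2]`, and how high is the barrier of this step in two kinds of calculation?

The bonds to be made are C8-C5 and C1-H2, and the bond to be broken is C2-H2. Sorted by what happens to the bonds, this step stands with steps that start from two molecules, from a public data set, recomputed alike, in which likewise a carbon-carbon bond forms, a carbon-hydrogen bond forms, a carbon-hydrogen bond breaks, a carbon-carbon single bond becomes a double bond and two carbon-carbon double bonds become single bonds. Of a structure only the changing bonds, and which of them have an atom in common, decide on membership; 10 non-hydrogen atoms is the largest member's size.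

The two molecules are `[CH2:1]=[C:8](C)C`, isobutene, and `[CH2:5]=[C:3]([CH3:2])C(=C)O`, a diene whose two double bonds are linked through the single bond from C3 to the carbon that carries the hydroxyl group. Isobutene has its double bond between C8 and C1: C1 is a bare methylene end, and C8 carries two methyl groups. In the diene, C3 is bonded to three carbons: C5, a methylene end held by a double bond; C2, a methyl group with H2 among its three hydrogens; and the carbon bearing the hydroxyl group, which has a methylene end of its own. The new carbon-carbon bond C8-C5 ties the methyl-bearing end of isobutene to the methylene end C5 of the diene, and H2 passes from C2 to the bare end C1. C8-C1 drops to a single bond, C5-C3 drops to a single bond, and C3-C2 rises to a double bond. At the saddle point the reacting atoms form a ring of six atoms: C1, C8, C5, C3, C2 and H2. New in the product are a tert-butyl group on C5, with C1 as one of its three methyl groups, and a methylene end C2 on C3.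

The geometries come from B3LYP-D3(BJ)/def2-SVP; the barriers, electronic energies in the gas phase, count from the separated molecules. This step's barrier is 39.7 kcal/mol at B3LYP/def2-SVP and 30.7 kcal/mol at B3LYP-D3(BJ)/def2-SVP: it moves by -9.0 kcal/mol. Its class, 41 steps computed alike, has a median of -7.9 kcal/mol for that change, with eight of ten from -9.9 kcal/mol to -6.2 kcal/mol: this step lies inside that span. What carries over to a next step computed alike is the barrier at B3LYP/def2-SVP plus the class's median, with an allowance of 2.0 kcal/mol, as an estimate of the barrier at B3LYP-D3(BJ)/def2-SVP: eight of ten or more of the counted steps lay inside. If nothing is added, this step's barrier at B3LYP/def2-SVP is 9.0 kcal/mol off the one at B3LYP-D3(BJ)/def2-SVP; the class's median added gives a sum of 31.8 kcal/mol, 1.1 kcal/mol away: within the allowance. The 41 steps counted include this step.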